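Which groups sit on the reacting atoms of `C/[N+:5]([CH2-:1])=[CH:3]/C.C[C:9]#[C:2]c1ccoc1>>C[N:5]1[CH2:1][C:2](c2ccoc2)=[C:9](C)[C@@H:3]1C`? C1 is a methylene end bearing the formal negative charge. N5 carries a methyl group and the formal positive charge, and it links C1 to C3. C3 carries a methyl group and one hydrogen. On the alkyne, C9 carries a methyl group and C2 carries a furan ring. Partner A is `[CH2-:1]/[N+:5](C)=[CH:3]\C`, which bears C1, C3 and N5, and partner B is `C[C:9]#[C:2]c1ccoc1`, which bears C2 and C9.

The step drawn here, read from left to right, is a 1,3-dipolar cycloaddition of an azomethine ylide to an alkyne.

Which bonds have to change? Two bonds must form, C3-C9 and C1-C2. C3-N5 drops to a single bond. The triple bond C9-C2 becomes the double bond of the product `CC1=C(c2ccoc2)CN(C)[C@H]1C`. That product holds a five-membered ring.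

How hard should the addition be? The forecaster reasoned that an alkyne bearing only a methyl group and a furan ring would offer no low-lying acceptor orbital. It thought that the linear carbons would be reluctant to bend. Both points should add to the barrier.

Which new bond should run ahead? The forecaster reasoned that the methyl groups on C3 and C9 would hinder that pair of atoms. It thought that the furan ring on C2 could rotate out of the way. It judged that the unsubstituted methylene end C1 would be the more carbanion-like terminus. The forecaster concluded that C1-C2 would run ahead of C3-C9 at the transition state and would be the shorter bond there.

How long are the forming bonds at the saddle point? The optimised structure has C3-C9 at 2.40 Å and C1-C2 at 2.54 Å at the transition state. The guess that C1-C2 would be the shorter bond did not hold. The forecast of 2.38 Å for C3-C9 is 0.02 Å shorter than the calculated value and counts as a hit. On the length of C1-C2, the forecast of 2.22 Å for C1-C2 is 0.32 Å shorter than the calculated value.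

How far has each bond come, and where does the saddle point lie on the path? Bond orders are Wiberg bond orders in the IAO basis and charges are IAO charges, at B3LYP-D3(BJ)/def2-SVP. Among the forming bonds, the structure shows a C3-C9 bond order of 0.24 at the transition state and a C1-C2 bond order of 0.20. The bonds already present stand at a C3-N5 bond order of 1.30 and a C9-C2 bond order of 2.49. The two forming bonds have made 21% of their change in bond order on average, and the transition state is early. Regarding the sequence of the two bonds, the blind forecast that C1-C2 would be further along than C3-C9 at the transition state has the numbers leaning against it: they put C3-C9 ahead, though not by enough on every measure for a firm call.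

How high is the climb? Unless the sentence names something else, read every energy as electronic energy at ωB97M-V/def2-TZVP on geometries from B3LYP-D3(BJ)/def2-SVP in the gas phase and every barrier as measured from the complex of the two partners. The path runs in one stage. The calculation gives an 8.3 kcal/mol barrier above the complex of the two partners, in electronic energy at ωB97M-V/def2-TZVP//B3LYP-D3(BJ)/def2-SVP in the gas phase. The blind forecast of 16.0 kcal/mol for the barrier in electronic energy above the complex of the two partners at ωB97M-V/def2-TZVP//B3LYP-D3(BJ)/def2-SVP in the gas phase lies 7.7 kcal/mol over the calculated value.

What does it cost to bend each partner into shape at the saddle point? The electronic distortion energy of partner A at B3LYP-D3(BJ)/def2-SVP in the gas phase, 7.1 kcal/mol, is smaller than that of partner B, 9.3 kcal/mol. Against that cost stands an electronic interaction energy of -15.0 kcal/mol between the two distorted partners at the transition state at B3LYP-D3(BJ)/def2-SVP in the gas phase.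

Where does the step end? The path closes with a reaction energy that comes to -79.6 kcal/mol between the minima at the two ends of the path, in electronic energy at ωB97M-V/def2-TZVP//B3LYP-D3(BJ)/def2-SVP in the gas phase.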